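On seeing `CC[C:9](C(=O)OC)=[N+:2]=[N-:6].c1coc([C:3]#[CH:1])c1>>CC[C@@:9]1(C(=O)OC)[N:2]=[N:6][C:3](c2ccco2)=[CH:1]1`, the forecaster thought of a five-membered ring closing through two new bonds. As drawn, from left to right, this step is a 1,3-dipolar cycloaddition of a diazo compound to an alkyne. Partner A is `CC[C:9](=[N+:2]=[N-:6])C(=O)OC`, which bears N2, N6 and C9, and partner B is `[CH:1]#[C:3]c1ccco1`, which bears C1 and C3.

The drawing gives the essentials. C9 is the carbon of partner A that bears the ethyl group and the ester group, and N6 is the terminal nitrogen. C1 is the end of the triple bond that carries hydrogen, and C3 is the end joined to the furan ring. Two bonds form, C9-C1 and N6-C3. In the drawn product, C9 holds the ethyl group, the ester group, N2 and C1.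

The forecaster reasoned that C9 carried the nucleophilic character of partner A. It judged C1 to be the open end of the alkyne. N6 should be the poorer nucleophile, and C3 should be the harder carbon to reach, so N6-C3 was expected to stay the longer of the two new bonds at the transition state. The forecaster reasoned that the linear triple bond must bend on the way to the ring. It thought this bending should be the main price of the barrier. The ester on C9 should help the contact with the alkyne, while the ethyl group on C9 should add cost at that carbon. The forecaster pictured an early transition state, and it expected both new bonds to be still long there.

Now for the calculation, starting with the energy. In this account, here the level is ωB97M-V/def2-TZVP//B3LYP-D3(BJ)/def2-SVP in the gas phase, energies are told in electronic energy and a barrier is measured from the complex of the two partners, save where something else is named. The climb comes out as a barrier of 20.3 kcal/mol at ωB97M-V/def2-TZVP//B3LYP-D3(BJ)/def2-SVP in the gas phase, in electronic energy, above the complex of the two partners. The blind forecast of 17.5 kcal/mol for the barrier in electronic energy above the complex of the two partners at ωB97M-V/def2-TZVP//B3LYP-D3(BJ)/def2-SVP in the gas phase proved 2.8 kcal/mol too low. Over the whole step the calculation gives a reaction energy of -45.9 kcal/mol at ωB97M-V/def2-TZVP//B3LYP-D3(BJ)/def2-SVP in the gas phase, in electronic energy, between the minima at the two ends of the path. The path has a single stage.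

The geometry of the saddle point comes next. The optimised structure has a C9-C1 distance of 2.19 Å at the transition state. The forecast of 2.25 Å for C9-C1 proved 0.06 Å too long, which counts as a hit. The second new bond sits at an N6-C3 distance of 2.33 Å. The forecast of 2.55 Å for N6-C3 proved 0.22 Å too long. The finished ring has a C9-C1 distance of 1.50 Å at the product end of the path, along with an N6-C3 distance of 1.44 Å.

What do the two partners offer each other in their orbitals? Partner A brings the HOMO of partner A at -6.4 eV at B3LYP-D3(BJ)/def2-SVP and the LUMO of partner A at -1.8 eV at B3LYP-D3(BJ)/def2-SVP. Partner B brings the HOMO of partner B at -6.2 eV at B3LYP-D3(BJ)/def2-SVP and the LUMO of partner B at -0.9 eV at B3LYP-D3(BJ)/def2-SVP. Setting the two pairings side by side, the gap from the HOMO of partner A to the LUMO of partner B at B3LYP-D3(BJ)/def2-SVP, 5.5 eV, is larger than the gap from the HOMO of partner B to the LUMO of partner A at B3LYP-D3(BJ)/def2-SVP, 4.4 eV.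

For electrons and bonds, charges are IAO charges and bond orders are Wiberg bond orders in the IAO basis, at B3LYP-D3(BJ)/def2-SVP. Which way has charge gone at the saddle point? Partner A has given up 0.10 e of charge at the transition state, and partner B has taken up 0.10 e of charge at the transition state. Looking at single atoms, C9 goes from -0.12 e on C9 at the reactant end of the path to -0.01 e on C9 at the transition state. The terminal nitrogen has -0.10 e on N6 at the reactant end of the path, next to -0.07 e on N6 at the transition state.

Then the bonds themselves. The old frame stands at a bond order of 1.23 for C9-N2, a bond order of 2.44 for C1-C3 and a bond order of 2.31 for N2-N6. On the new links the calculation has a bond order of 0.31 for C9-C1 and a bond order of 0.25 for N6-C3. Counted as progress, C9-C1 stands at 31% of its change in bond order, and N6-C3 stands at 23% of its change in bond order. On average the two forming bonds stand at 27% of their change in bond order, with a synchronicity of 0.85 at the transition state.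

That leaves the look of the transition state as a whole. The blind forecast that the transition state would be early holds: the transition state is early.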